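Notes to self on one cycloaddition, forecast against calculation. On seeing the structures, the forecaster thought of a cycloaddition between a ring diene and an alkene that carries both of its cyano groups on one carbon. The whole thing as drawn is `Cl[c:7]1o[cH:6][cH:1][cH:2]1.N#C[C:8](C#N)=[CH2:4]>>N#C[C:8]1(C#N)[C@H:6]2O[C@:7](Cl)([CH:2]=[CH:1]2)[CH2:4]1`. For naming, partner A is `Cl[c:7]1[cH:2][cH:1][cH:6]o1`, which bears C1, C2, C6 and C7, and partner B is `[CH2:4]=[C:8](C#N)C#N`, which bears C4 and C8.

What the drawing alone says. C7 bears the chlorine and sits next to the ring oxygen, and C6 sits on the other side of that oxygen. C4 is the methylene end of the alkene and C8 bears the two cyano groups. C7-C4 forms and C6-C8 forms, so the oxygen ends up as a bridge in a bicyclic product. C2-C1 rises to a double bond, and C4-C8, C7-C2 and C6-C1 drop to single bonds. The reacting atoms at the saddle point make a ring of six.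

Now the forecaster's reasoning, kept brief. The forecaster reasoned that the ring oxygen makes the ring partner rich in electrons, and that two cyano groups on one carbon make the methylene carbon strongly electrophilic. It reasoned that the cyano-bearing carbon could take up negative charge well. From that mismatch it expected a transition state with unequal new bonds. The forecaster pictured C7 reaching toward C4 under the push of the lone pairs on oxygen and chlorine (probably a mistake for the chlorine, whose push enriches C2 and C6 rather than C7), while C6 and C8 would still stand apart. C7-C4 was therefore expected to be the short contact, and C6-C8 was expected to be the long one. On the energy, the forecaster argued that the chlorine would slightly offset what the reaction gains, and that the strong acceptor alkene would keep the climb in check. On the position, the forecaster reasoned that the short contact would be there in good part and the long contact hardly begun, and that the ring would have given up only part of its delocalization. It concluded that the transition state should be central.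

On to the optimised saddle point, geometry before anything else. The vibrational analysis has a single imaginary frequency of 413i cm-1, and of the stretching of the two forming bonds in the imaginary mode, C7-C4 makes up 81%. The contact at the chlorine-bearing carbon comes out as a C7-C4 distance of 1.88 Å at the transition state. The forecast of 2.08 Å for C7-C4 is 0.20 Å longer than the calculated value. For scale I also note a C7-C4 distance of 1.56 Å at the product end of the path. On the other side of the oxygen the structure has a C6-C8 distance of 2.55 Å at the transition state. For this second contact, the forecast of 2.80 Å for C6-C8 is 0.25 Å longer than the calculated value.

How far have the bonds come? A convention to fix before reading any of this: by bond order is meant the Wiberg bond order in the IAO basis, by charge the IAO charge, at B3LYP-D3(BJ)/def2-SVP. Then the bond order of C7-C4 at the transition state, 0.58, is larger than that of C6-C8, 0.20. In terms of progress, C7-C4 has covered 60% of the way to its product bond order at the transition state, and C6-C8 has covered 23% of the way to its product bond order. Averaged, the two forming bonds have made 41% of their change in bond order on average. Within the two partners I find a C2-C1 bond order of 1.54, a C7-C2 bond order of 1.20 and a C4-C8 bond order of 1.28. As for the charge, partner A has given up 0.29 e of charge at the transition state. The frontier orbitals go beside that: the gap from the HOMO of partner B to the LUMO of partner A at B3LYP-D3(BJ)/def2-SVP, 8.6 eV, is larger than the gap from the HOMO of partner A to the LUMO of partner B at B3LYP-D3(BJ)/def2-SVP, 3.3 eV. On where the saddle point sits along the path, the blind forecast that the transition state would be central holds: this is a central transition state.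

Energies come at the end. The convention for them: the level is ωB97M-V/def2-TZVP//B3LYP-D3(BJ)/def2-SVP in the gas phase and the energies are given in electronic energy, unless something else is named; a barrier is counted from the separated molecules. The geometry level allows a split of its own barrier into parts, and the 18.9 kcal/mol of electronic energy to distort partner A, the 13.1 kcal/mol of electronic energy to distort partner B and the electronic interaction energy of -23.3 kcal/mol between them add up to the barrier of 8.7 kcal/mol in electronic energy above the separated molecules at B3LYP-D3(BJ)/def2-SVP in the gas phase. Across the whole reaction there is a reaction energy in electronic energy between the separate, relaxed molecules of the two sides at ωB97M-V/def2-TZVP//B3LYP-D3(BJ)/def2-SVP in the gas phase that comes to -15.5 kcal/mol. The number to carry away for the climb is a barrier of 13.2 kcal/mol in electronic energy above the separated molecules at ωB97M-V/def2-TZVP//B3LYP-D3(BJ)/def2-SVP in the gas phase. The blind forecast of 15.5 kcal/mol for the barrier in electronic energy above the separated molecules at ωB97M-V/def2-TZVP//B3LYP-D3(BJ)/def2-SVP in the gas phase lies 2.3 kcal/mol over the calculated value.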